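Which groups sit on or next to the reacting atoms of `COC(OC)c1cc[c:4](-[c:7]2[n:2][o:5][c:6](=O)[o:9]2)cc1>>COC(OC)c1cc[c:4]([N:2]=[C:7]=[O:9])cc1.O=[C:6]=[O:5]`? C4 is a carbon of a benzene ring, flanked by two ring carbons that each carry a hydrogen. The ring position opposite C4 bears a dimethoxymethyl group: one carbon with a hydrogen and two methoxy groups. The other substituent of the benzene ring stands on C4 itself, and it is a heterocycle bound through C7.

What is that heterocycle? The reactant holds a five-membered ring of two carbons, two oxygens and one nitrogen. Going round it, C7 is bonded to N2, N2 to O5, O5 to C6, C6 to O9, and O9 back to C7. C7 has three neighbours: C4, N2 and O9. C6 has O5, O9 and a carbonyl oxygen outside the ring. N2 and O5 carry no substituent beyond the ring.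

The step drawn here, read from left to right, is a loss of carbon dioxide from a dioxazolone to an isocyanate (the Lossen type).

Which bonds form and which break? One bond forms: C4-N2, which places the benzene ring on the nitrogen. Three bonds break. C4-C7 is the link between the benzene ring and the heterocycle. N2-O5 and C6-O9 are both bonds of the heterocycle, and they cut it into two pieces: one holds N2, C7 and O9, the other holds O5, C6 and the carbonyl oxygen.

What do the two pieces become? The piece with the nitrogen is the isocyanate: N2 now has C4 and C7 as its neighbours, and C7 stands between N2 and O9. C7-O9 rises to a double bond. The other piece is carbon dioxide, with C6 between O5 and the carbonyl oxygen. O5-C6 rises to a double bond.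

What stays as it is? The carbon-nitrogen bond of the heterocycle stays in place and ends up inside the isocyanate. The carbonyl oxygen stays on C6. The dimethoxymethyl group stands opposite C4 on both sides of the arrow.

How far a bond has come means the share that it has made of its change in Wiberg bond order between the path's two ends; energies are electronic, at B3LYP-D3(BJ)/def2-SVP, in the gas phase, counted from the minimum at the reactant end of the path. This step's barrier is 42.1 kcal/mol and its reaction energy -45.6 kcal/mol. The saddle point in numbers: C4-N2 2.14 Å (bond order 0.18), C4-C7 1.53 Å (bond order 0.84), N2-O5 1.95 Å (bond order 0.34) and C6-O9 2.07 Å (bond order 0.23).

On the mean the four forming and breaking bonds have come 45% of their way at the saddle point; the 65 steps of its class computed alike show a median of 45%, eight of ten between 44% and 46%: this step lies at that median. Of these steps the half with a reaction energy of -46.0 kcal/mol or under has its saddle points at a median of 45%, the other half at 46%: within a point of each other: in this class the two halves do not part; this step is of the less downhill half. Three classes computed alike, in the order of their median reaction energies, each with that median and with the median of how far the bonds have come at its saddle points: this step's class, 65 steps: -46.0 kcal/mol, 45%; a [2+2] cycloaddition of a ketene with an alkene to a cyclobutanone, 53 steps: -28.4 kcal/mol, 41%; a loss of carbon monoxide from a pyrrole-2,3-dione to an imidoylketene, 49 steps: +39.7 kcal/mol, 75%. On a next step of this step's class allow for one point to either side of the class's median: eight of ten or more of its steps lie within that. At the more reliable ωB97M-V/def2-TZVP the median reaction energy for the loss of carbon monoxide from a pyrrole-2,3-dione to an imidoylketene would be about +31 kcal/mol in place of +39.7 kcal/mol.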